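The forecaster had the structures, the list of bonds that change and the question, and nothing else: no energy, no length, no charge from the calculation. This is the drawing it worked from: `COC(=O)[C:1]1=[C:7]([N+](=O)[O-])[C@@H:6]2CC[C@H:4]1[C:3]2=[O:9]>>COC(=O)[C:1]1=[CH:4]CC[CH:6]=[C:7]1[N+](=O)[O-].[C-:3]#[O+:9]`.

The step drawn here, read from left to right, is a cheletropic loss of carbon monoxide from a cyclic ketone to a diene.

Read the left side atom by atom. The carbonyl carbon C3 is a one-atom bridge between the bridgeheads C4 and C6. A saturated two-carbon chain forms a second bridge, and the alkene made of C1 and C7 forms the third. The ester group sits on C1 and the nitro group on C7, so C4 has the ester-bearing carbon as its neighbour and C6 the nitro-bearing one. Two bonds break, C6-C3 and C4-C3, and C3 leaves with O9 as carbon monoxide. What stays behind on the right is a six-membered ring with two double bonds. In that ring, C6-C7 rises to a double bond, C1-C4 rises to a double bond and C7-C1 drops to a single bond, while in the departing carbon monoxide C3-O9 rises to a triple bond. The ester and nitro groups stay where they were, on the neighbouring carbons C1 and C7.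

The forecaster reasoned that the step would have a strong push behind it. It thought that a bridged skeleton coming apart and a very stable small molecule leaving would both help. It pictured the alkene electrons taking part as the two bonds to C3 loosened. The forecaster argued that the nitro and ester groups would make that alkene a poorer helper, and that the barrier would stay clear of very low values. It still expected a barrier below that of breaking an ordinary sigma bond on its own.

The forecaster expected the two bridgeheads to behave differently. It reasoned that the nitro group would pull electron density toward its own end, and it expected C6-C3 to be stretched further than C4-C3 at the transition state. Both bonds should be stretched past a normal single bond. The forecaster pictured a transition state midway between reactant and product.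

What the calculation has to settle is how high the top of the path lies, how long the two bonds are there and how far the change has gone. It locates a saddle point with a single imaginary frequency of 457i cm-1, and along the path the bonds change in one stage. Along the path C4-C3 and C6-C3 change together.

Now the energies, with one convention in place: barriers are counted from the minimum at the reactant end of the path; unless something else is named they are given in electronic energy, in the gas phase, at ωB97M-V/def2-TZVP//B3LYP-D3(BJ)/def2-SVP. For the climb itself, on the geometries optimised at B3LYP-D3(BJ)/def2-SVP, the saddle point's and those of the minima on both sides, the barrier in electronic energy above the minimum at the reactant end of the path in the gas phase comes to 31.1 kcal/mol at B3LYP-D3(BJ)/def2-SVP, 30.0 kcal/mol at B3LYP-D3(BJ)/6-31G(d), 28.7 kcal/mol at B3LYP-D3(BJ)/def2-TZVP, 35.7 kcal/mol at PBE0-D3(BJ)/def2-TZVP and 34.0 kcal/mol at ωB97M-V/def2-TZVP. The blind forecast of 27.0 kcal/mol for the barrier in electronic energy above the minimum at the reactant end of the path at ωB97M-V/def2-TZVP//B3LYP-D3(BJ)/def2-SVP in the gas phase lies 7.0 kcal/mol under the calculated value. The balance of the whole step is a reaction energy in electronic energy between the minima at the two ends of the path at ωB97M-V/def2-TZVP//B3LYP-D3(BJ)/def2-SVP in the gas phase that comes to -0.6 kcal/mol. In electronic energy at this level, that is a weaker push than the forecaster expected.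

Back to the structure. The two bonds to C3 start out as C6-C3 measuring 1.56 Å at the reactant end of the path and C4-C3 measuring 1.55 Å. On the nitro side the saddle point shows C6-C3 measuring 2.10 Å at the transition state. The forecast of 2.20 Å for C6-C3 is 0.10 Å longer than the calculated value and counts as a hit. On the ester side the optimised structure has C4-C3 measuring 2.11 Å. The forecast of 2.05 Å for C4-C3 is 0.06 Å shorter than the calculated value and counts as a hit.

Now the electrons. Charges are IAO charges and bond orders are Wiberg bond orders in the IAO basis, at B3LYP-D3(BJ)/def2-SVP. The saddle point has C6-C3 with a bond order of 0.40 at the transition state and C4-C3 with a bond order of 0.38. Around the ring the calculation has C6-C7 with a bond order of 1.35, C1-C4 with a bond order of 1.37 and C7-C1 with a bond order of 1.33. The departing carbonyl shows C3-O9 with a bond order of 2.28. Of the stretching of the two breaking bonds in the imaginary mode, C6-C3 makes up 50%. C6-C3 has made 56% of its change in bond order at the transition state, and C4-C3 has made 58% of its change in bond order. On average the two breaking bonds stand at 57% of their change in bond order, and the calculation reports a synchronicity of 0.98 at the transition state. The blind forecast that the transition state would be central holds: this is a central transition state.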